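What does changing one group on the alkyne do to its reaction with ethyl azide?

Let us start with that one change. The methylene beside the triple bond carries a 2-pyridyl group in `C#CCc1ccccn1` and a (methoxycarbonyl)methyl group in `C#CCCC(=O)OC`; everything else stays as it is, including the ethyl azide `CCN=[N+]=[N-]`. The 2-pyridyl member, with labels on the reacting atoms, is `CC[N:3]=[N+:2]=[N-:9].c1ccc(C[C:1]#[CH:6])nc1>>CC[n:3]1[n:2][n:9][cH:6][c:1]1Cc1ccccn1`. The (methoxycarbonyl)methyl member carries the same labels. Two bonds form, N3-C1 and N9-C6, and a five-membered ring closes.

Now look at where the change sits. C1 gains a bond and carries the methylene. The changed group is bonded to that methylene, one atom away from C1, and touches no reacting atom. C6 stands at the other end of the triple bond.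

Two things are open. Does the barrier change, and in which direction? And at the transition state, what becomes of N3-C1, the new bond at the carbon nearest the group, and of N9-C6?

The setting, unless another is named: electronic energy, ωB97M-V/def2-TZVP//B3LYP-D3(BJ)/def2-SVP, the gas phase, with a barrier measured from the separated molecules. On the barrier, from the (methoxycarbonyl)methyl member to the 2-pyridyl member the barrier in electronic energy above the separated molecules at ωB97M-V/def2-TZVP//B3LYP-D3(BJ)/def2-SVP in the gas phase goes down by 1.7 kcal/mol, from 19.2 kcal/mol to 17.5 kcal/mol.

Now each transition state. The reacting atoms form a ring of five atoms in each. By bond order is meant the Wiberg bond order in the IAO basis, by charge the IAO charge, at B3LYP-D3(BJ)/def2-SVP. As for the position along the path, the transition state is early in both members.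

Begin with N3-C1, the bond at the carbon that carries the methylene, and set N9-C6 beside it. N3-C1 at the transition state of the 2-pyridyl member, 2.21 Å, is longer than N9-C6, 2.13 Å. And in the other alkyne, N9-C6 at the transition state of the (methoxycarbonyl)methyl member, 2.13 Å, is shorter than N3-C1, 2.22 Å. Side by side, the two members are about the same in the N3-C1 distance, the N9-C6 distance, the charge on N3, the charge on N9, the charge on C1 and the charge on C6, all at the transition state.

How evenly do the two new bonds form? N9-C6 and N3-C1 are about equally far along at the transition state of the 2-pyridyl member, and N9-C6 and N3-C1 are about equally far along at the transition state of the (methoxycarbonyl)methyl member.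

Where does the step end? The reaction energy in electronic energy between the separate, relaxed molecules of the two sides at ωB97M-V/def2-TZVP//B3LYP-D3(BJ)/def2-SVP in the gas phase for the (methoxycarbonyl)methyl member, -76.5 kcal/mol, and that for the 2-pyridyl member, -77.4 kcal/mol, are about the same.

Last comes the barrier from the method that gave the geometries: the barrier in electronic energy above the separated molecules at B3LYP-D3(BJ)/def2-SVP in the gas phase for the (methoxycarbonyl)methyl member, 12.6 kcal/mol, is higher than that for the 2-pyridyl member, 10.9 kcal/mol.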